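Here is our problem for the whiteboard: the reaction is `N[C:8](=O)[CH:2]1[C:4](=O)[O:5][NH:9]1>>N[C:8](=O)/[C:4]([O-])=[CH:2]\[NH+:9]=[O:5]`. How high is the barrier, and where does the transition state stand between the reactant and the product? Barriers are counted from the reactant as the data set optimised it on its own; unless something else is named they are given in electronic energy, in the gas phase, at B3LYP-D3/TZVP. The energies are the RGD1 data set's own, at B3LYP-D3/TZVP; the set assigned the saddle point to this reaction with a trained classifier and reports no path followed from it at a DFT level; bond orders and charges are ours, at B3LYP-D3(BJ)/def2-SVP on the data set's geometries.

We begin by reading the reactant as drawn. It holds a ring of four atoms: C2, C4, O5 and N9. C2 carries the carboxamide carbon C8 outside the ring, C4 is a carbonyl carbon bonded to O5, and O5 is bonded to N9. In the product the ring is gone. C8 is now bonded to C4, C4 bears an oxide oxygen and a double bond to C2, and N9 is drawn with a positive charge and a double bond to O5.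

Setting the two drawings side by side, we count three bonds. C4-C8 forms. C2-C8 breaks. C4-O5 breaks. So the amide group changes its carbon neighbour while the ring opens, and the reacting atoms C8, C2, C4, O5 and N9 make up a ring of five at the saddle point.

What does a solver have to decide now? How far has each of the three bonds come at the saddle point, and what does the geometry there look like? Bond orders are Wiberg bond orders in the IAO basis and charges are IAO charges, at B3LYP-D3(BJ)/def2-SVP on the data set's geometries. For the geometry the calculation gives lengths of 1.95 Å for C4-C8 and 1.59 Å for C4-O5 and 2.32 Å for C2-C8 at the transition state. On the two bonds of the shifting amide carbon: C2-C8 stands at 81% of its change in bond order, and C4-C8 stands at 45% of its change in bond order. For the ring bond, C4-O5 stands at 37% of its change in bond order. We can set the two breaking bonds next to each other: the bond order of C4-O5 at the transition state, 0.68, is larger than that of C2-C8, 0.18.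

What about the nitrogen side, where the drawing changes as well? The calculation gives a C2-N9 bond order of 1.38 at the transition state and an N9-O5 bond order of 1.02.

Where, then, does the saddle point stand as a whole? On average, the three forming and breaking bonds have made 54% of their change in bond order on average, and the saddle point is central.

Now, how high is the climb? The calculation gives a barrier of 53.2 kcal/mol in electronic energy at B3LYP-D3/TZVP in the gas phase (above the reactant as the data set optimised it on its own). And how do the two sides compare in energy? For that we have a reaction energy of -3.1 kcal/mol in electronic energy at B3LYP-D3/TZVP in the gas phase (between the molecules of the two sides, each as the data set optimised it on its own). For the way back the calculation gives a 56.3 kcal/mol reverse barrier in electronic energy at B3LYP-D3/TZVP in the gas phase (above the product as the data set optimised it on its own).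

Answer: a barrier of 53.2 kcal/mol in electronic energy at B3LYP-D3/TZVP in the gas phase (above the reactant as the data set optimised it on its own); a central transition state.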